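The bonds that have to be made and broken are named by the atom labels of the drawn reaction `Br[C:8]#[N+:1][O-:4].C/[N:6]=[CH:5]/CC(F)(F)F>>C[N:6]1[C:8](Br)=[N:1][O:4][C@@H:5]1CC(F)(F)F`. The step drawn here, read from left to right, is a 1,3-dipolar cycloaddition of a nitrile oxide to an imine. C8-N6 and O4-C5 are the two new bonds on the product side, and no drawn bond is gone outright. The left side holds two molecules. The nitrile oxide is an open chain: a bromine atom sits on C8, C8 is triple-bonded to N1, and N1 is singly bonded to O4, with a formal positive charge on N1 and a formal negative charge on O4. The imine has its double bond between N6 and C5. N6 bears a methyl group, and C5 bears one hydrogen and a trifluoroethyl group, which is a methylene carbon carrying a trifluoromethyl group; the methyl and trifluoroethyl groups are drawn trans across the double bond. The right side is one neutral molecule, a five-membered ring of N6, C8, N1, O4 and C5. In it, C8-N1 drops to a double bond and N6-C5 drops to a single bond. N6 is bonded to three carbons. C5 has four different partners and is drawn as a stereocentre.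
By reaction energy is meant the difference between the separate, relaxed molecules of the two sides; only the level of the energy changes: the geometries are those of B3LYP-D3(BJ)/def2-SVP; all energies are electronic energies in the gas phase. This step's reaction energy reads -39.5 kcal/mol at B3LYP/def2-SVP and -46.8 kcal/mol at B3LYP-D3(BJ)/def2-SVP; that is a shift of -7.3 kcal/mol. Within the class, over 74 counted steps, the shift has its median at -7.3 kcal/mol; -8.3 kcal/mol to -5.7 kcal/mol holds eight of ten; this step is among those counted and lies inside that span. For a further step in this class, the class's rule gives its reaction energy at B3LYP-D3(BJ)/def2-SVP as the one at B3LYP/def2-SVP less 7.3 kcal/mol, with a margin of 1.6 kcal/mol (how far the span above reaches from its median); the margin is on the shift between the two levels alone, not on how accurate either level is. On this step -39.5 kcal/mol less 7.3 kcal/mol gives -46.8 kcal/mol, which is the value computed at B3LYP-D3(BJ)/def2-SVP to the tenth.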